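`CS[CH:1]=[C:2]=O.C1[CH:9]=[CH:5]1`

The bonds to make, C1-C5 and C2-C9, and the double bonds that give way, C1-C2 and C9-C5, can be read straight off the drawn reaction, `CS[CH:1]=[C:2]=O.C1[CH:9]=[CH:5]1>>CS[C@@H:1]1[C:2](=O)[C@H:9]2C[C@@H:5]12`. As drawn, from left to right, this step is a [2+2] cycloaddition of a ketene with an alkene to a cyclobutanone.

Take the partners one at a time, the way I would read them off a page of a notebook. The ketene is `CS[CH:1]=[C:2]=O`. C1 is its substituted end: it carries one hydrogen and a methylthio group, attached through sulfur, so a sulfur atom sits directly on a reacting carbon. C2 is the carbon in the middle of the ketene. It carries no hydrogen, and it is double-bonded both to C1 and to oxygen.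

The alkene is `[CH:5]1=[CH:9]C1`, a cyclopropene, which is a three-membered ring of carbon atoms with one double bond. C9 and C5 are the two ends of that double bond. Each carries one hydrogen, and each is attached to the same unlabelled methylene carbon, the third atom of the ring. As drawn, the two alkene carbons bear identical groups, and only the labels tell them apart.

Now the pairing. C1, the carbon with the sulfur on it, forms its new bond to C5, and C2 forms its new bond to C9. No bond comes apart completely. C1-C2 drops to a single bond, and C9-C5 drops to a single bond. The carbon-oxygen double bond at C2 stands on both sides of the arrow.

The product is `CS[C@@H:1]1[C:2](=O)[C@H:9]2C[C@H:5]21`. A four-membered ring is fused to a three-membered ring, the two sharing one carbon-carbon bond, and the ketone sits in the four-membered ring. The four atoms C1, C2, C9 and C5 make up that new ring, in that order around it. C1 still holds its hydrogen and its methylthio group, now right next to the ketone at C2. C9 and C5 each keep their hydrogen and their link to the methylene carbon. The drawn product carries stereo marks at C1, C9 and C5.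

Counted from the complex of the two partners, the energies are electronic, at B3LYP-D3(BJ)/def2-SVP in the gas phase; how far a bond has come is measured by the share made of its change in Wiberg bond order from end to end of the path. The barrier comes to 15.2 kcal/mol, the reaction energy to -49.4 kcal/mol. The saddle point in numbers: C1-C5 2.80 Å (bond order 0.14) and C2-C9 1.95 Å (bond order 0.40). 27%: so far, on the mean, the two forming bonds have come at the saddle point; over 53 steps of the class, computed alike, the median is 41%, and the middle eight tenths run from 26% to 49%: this step lies at the lower edge of that span, within a point of its end. Halved at the median of their reaction energies, -28.4 kcal/mol, these steps show a median of 30% at the saddle points of the more downhill half and of 47% in the other half: in this class the bonds have come less far at the saddle points of the more downhill steps; this step is of the more downhill half. Beside two other classes computed alike, from the most downhill on, each with its median reaction energy and the median of how far the bonds have come at its saddle points: a 1,3-dipolar cycloaddition of a nitrile sulfide to an alkyne, 205 steps: -75.4 kcal/mol, 18%; this step's class, 53 steps: -28.4 kcal/mol, 41%; a loss of dihydrogen from a five-membered ring (a 1,4-elimination across the ring), 128 steps: +10.1 kcal/mol, 47%. In 0 of every 100 steps of this step's class the bond that stands in C1-C5's place is further along at the saddle point than the one in C2-C9's, in 100 the other way round; in 0 the two are level or no call can be made; in this step C2-C9 is the further along. A next step of this step's class has 15 points to allow for around the class's median: eight of ten or more of its steps keep within that; less far the more downhill that next step is.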